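`CC(=O)[C:3]#[N+:6][O-:2].CN(C)/[CH:4]=[CH:5]/C#N`

Notes to self on the nitrile oxide plus push-pull alkene case, forecast against calculation.

On seeing the structures, the forecaster thought of a cycloaddition that should close the five-membered ring in a single event with very uneven bond making. The forecaster reasoned that the acetyl group on C3 should pull density away from that carbon and leave it open to attack. On the alkene side, the forecaster argued that the lone pair of the dimethylamino group on C4 would push density across the double bond onto C5, the carbon with the cyano group. C5 was therefore expected to be the attacking carbon, and C4 was expected to be the place where positive charge would be best supported by the neighbouring nitrogen. The forecaster concluded that the pairing of the two molecules should be a good one, governed by a single strong interaction, and that the barrier should therefore be low for a cycloaddition. For the geometry, the forecaster pictured the carbon-carbon contact as the one that would carry the attack and should be the more developed of the two. The oxygen end was expected to trail, since the forecaster thought its closure would lean on the amino group's support of the cation. With both contacts expected to remain long and the reactants expected to be scarcely distorted, the forecaster judged that the saddle point should come early.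

Now what is actually drawn, so I keep the labels straight. The whole step is `CC(=O)[C:3]#[N+:6][O-:2].CN(C)/[CH:4]=[CH:5]/C#N>>CC(=O)[C:3]1=[N:6][O:2][C@@H:4](N(C)C)[C@@H:5]1C#N`. For naming, partner A is `CC(=O)[C:3]#[N+:6][O-:2]`, which bears O2, C3 and N6, and partner B is `CN(C)/[CH:4]=[CH:5]/C#N`, which bears C4 and C5. C3-C5 forms and O2-C4 forms, and the reacting atoms O2, C3, N6, C4 and C5 make up a ring of five atoms at the transition state. In the product `CC(=O)[C:3]1=[N:6][O:2][C@@H:4](N(C)C)[C@@H:5]1C#N` the acetyl group still sits on C3, the dimethylamino group on C4 and the cyano group on C5.

Geometry of the saddle point next, one contact at a time. The optimised structure has a C3-C5 distance of 2.18 Å at the transition state. On that carbon-carbon contact: the forecast of 2.12 Å for C3-C5 was 0.06 Å too short, which counts as a hit. For reference, the finished ring shows a C3-C5 distance of 1.52 Å at the product end of the path. The oxygen end of the saddle point comes with an O2-C4 distance of 2.78 Å at the transition state. The forecast of 2.62 Å for O2-C4 was 0.16 Å too short. The ring bond it ends up as is an O2-C4 distance of 1.50 Å at the product end of the path.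

How far have the bonds come in electronic terms? A convention before anything else: charges are IAO charges and bond orders are Wiberg bond orders in the IAO basis, at B3LYP-D3(BJ)/def2-SVP. In the calculation, C3-C5 stands at 29% of its change in bond order at the transition state, and O2-C4 stands at 11% of its change in bond order. For the pair, on average the two forming bonds stand at 20% of their change in bond order. As to where the saddle point sits, the blind forecast that the transition state would be early holds: the saddle point is early.

A side note on electron flow, worth keeping beside the bond orders: the gap from the HOMO of partner B to the LUMO of partner A at B3LYP-D3(BJ)/def2-SVP, 3.6 eV, is smaller than the gap from the HOMO of partner A to the LUMO of partner B at B3LYP-D3(BJ)/def2-SVP, 7.2 eV. At the saddle point partner B has given up 0.19 e of charge at the transition state.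

Energies come at the end. The convention: what follows is electronic energy at ωB97X-D/def2-TZVP on geometries from B3LYP-D3(BJ)/def2-SVP in the gas phase wherever nothing else is named, with each barrier counted from the separated molecules. Ring closure as a whole comes with a reaction energy in electronic energy between the separate, relaxed molecules of the two sides at ωB97X-D/def2-TZVP//B3LYP-D3(BJ)/def2-SVP in the gas phase that comes to -38.2 kcal/mol. The climb to the saddle point is an 8.4 kcal/mol barrier in electronic energy above the separated molecules at ωB97X-D/def2-TZVP//B3LYP-D3(BJ)/def2-SVP in the gas phase. Set against that number, the blind forecast of 10.0 kcal/mol for the barrier in electronic energy above the separated molecules at ωB97X-D/def2-TZVP//B3LYP-D3(BJ)/def2-SVP in the gas phase was 1.6 kcal/mol too high, which counts as a hit.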